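The bonds that have to be made in `C[C:5]#[N+:6][O-:8].CC(=O)[C:1]1=[CH:7]C(=O)C=CC1=O>>CC(=O)[C@:1]12C(=O)C=CC(=O)[C@H:7]1[C:5](C)=[N:6][O:8]2` are C5-C7 and O8-C1. As drawn, from left to right, this step is a 1,3-dipolar cycloaddition of a nitrile oxide to an alkene. The nitrile oxide is `C[C:5]#[N+:6][O-:8]`: a methyl group stands on C5, a triple bond joins C5 to N6, and O8 is attached to N6, with a formal positive charge on N6 and a formal negative charge on O8. Its reacting ends are C5 and O8, with N6 between them. The alkene is `CC(=O)[C:1]1=[CH:7]C(=O)C=CC1=O`, a quinone: a six-membered ring of carbon atoms with two ketone carbonyl groups opposite each other and two ring double bonds. The double bond that reacts is C7-C1. Beyond this bond, C1 bears an acetyl group and one ring carbonyl carbon, and C7 bears a hydrogen and the other ring carbonyl carbon. Each end of the double bond therefore stands next to a ring carbonyl group, and C1 has the acetyl carbonyl group beside it as well. The other ring double bond, between the two unlabelled ring carbons, is untouched as drawn. C5 bonds to C7, the end that bears hydrogen, and O8 bonds to C1, the end that bears the acetyl group. C7-C1 drops to a single bond, and C5-N6, triple in the nitrile oxide, is drawn as a double bond in the product. The product has a new five-membered ring of C1, C7, C5, N6 and O8, fused to the six-membered ring at C7-C1. C1 now carries O8 beside its acetyl group, C7 carries C5 beside its hydrogen, and neither N6 nor O8 bears a formal charge. Geometries from B3LYP-D3(BJ)/def2-SVP; on them electronic energies in the gas phase, barriers from the complex of the two partners. Counted from the separated molecules this step's barrier at B3LYP-D3(BJ)/def2-SVP is negative, -1.9 kcal/mol: the two first bind to a complex 12.3 kcal/mol below them, and the saddle point still lies below where they started; so the barriers here count from that complex. Keep basis-set superposition in mind: with a double-zeta basis, partners that sit close use each other's basis functions, so the complex and the saddle point both come out a few kcal/mol too low relative to the separated molecules. Between B3LYP-D3(BJ)/def2-SVP and B3LYP-D3(BJ)/def2-TZVP this step's barrier moves by +1.3 kcal/mol: from 10.4 kcal/mol to 11.7 kcal/mol. The 1,474 steps of its class computed alike show +0.7 kcal/mol in the median for that change, eight of ten between +0.1 kcal/mol and +1.2 kcal/mol: this step lies over the upper end of that span. Add the class's median to a barrier at B3LYP-D3(BJ)/def2-SVP: in eight of ten or more of these steps the sum lay within 0.6 kcal/mol of the barrier at B3LYP-D3(BJ)/def2-TZVP; on a next step of the class allow for as much. On this step itself 10.4 kcal/mol with the median added gives 11.1 kcal/mol, 0.6 kcal/mol from the 11.7 kcal/mol at B3LYP-D3(BJ)/def2-TZVP: within that allowance; the allowance is the longer of the span's two sides, so a step beyond the span's nearer end can still lie within the allowance; without the median added the miss is 1.3 kcal/mol; this step is one of the 1,474 steps counted.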